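A: The forecaster thought of a shuttle when it saw these structures: `C(C/C(=C/C=N/[C@H]([NH2+:3][C@](Oc1ccccc1)(OC(C)(C)C)[O-:10])N)C)C=C(C)C.c1[nH:5][c:8](ccc1)=[O:1]>>N[C@@H]([NH:3][C@@]([OH:10])(OC(C)(C)C)Oc1ccccc1)/N=C/C=C(/CCC=C(C)C)C.[OH:1][c:8]1cccc[n:5]1`.

B: Read the drawing for me. What sits where?

A: On the left, a tetrahedral carbon bears O10, a phenoxy group, a tert-butoxy group and N3. O10 carries the negative charge and N3 the positive one, with H3 on N3. The pyridone has H5 on N5, and O1 is double-bonded to C8 in the ring. In the products the former H5 sits on O10 and the former H3 sits on O1, and both formal charges are gone. Two bonds form, O10-H5 and H3-O1, and two break, N3-H3 and N5-H5. In kind, the step is a proton relay via 2-pyridone that turns a zwitterionic tetrahedral adduct into the neutral form.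

B: What did the forecaster expect of the barrier?

A: The forecaster reasoned that a charge-separated adduct should be poorly stabilised in the gas phase. It assumed tight contacts in a cyclic arrangement in the reactant. The forecaster judged that the heavy atoms would then need to move little. It expected all of this to keep the barrier down.

B: And the two protons? What would each bond to hydrogen look like at the saddle point?

A: It reasoned that neutralising the alkoxide at O10 was the main driving force. It expected N5-H5 to be clearly stretched for that reason. The forecaster argued that O1 would become a strong base only once the pyridone had begun to lose H5. N3-H3 should therefore stretch only moderately.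

B: What kind of calculation answers this?

A: OrbMol v2 (a neural network potential) provided both energies and geometries. The scale is gas-phase free energy (1 atm, 298 K, low modes treated after Grimme), from the minimum at the start of the path; at the reactant end the molecules lie together as one complex.

B: How high is it, then?

A: The step needs a barrier of 1.8 kcal/mol. The blind forecast of 3.0 kcal/mol for the barrier turned out 1.2 kcal/mol too high. The barrier counts from a single conformer and arrangement of the partners, and a lower one may exist.

B: And the energy balance across the step?

A: The calculation arrives at a reaction energy that comes to -1.2 kcal/mol between the two end minima, where the products lie together as one complex.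

B: How do the new bonds to hydrogen look at the transition state?

A: O10-H5 at the saddle, 1.14 Å, is shorter than H3-O1, 1.44 Å. The products carry an O10-H5 distance of 1.00 Å at the path's end and an H3-O1 distance of 1.00 Å at the path's end.

B: Are there bond orders to go with those distances?

A: Bond orders are Wiberg's, from GFN2-xTB. The new bonds show an O10-H5 bond order of 0.52 in the transition structure and an H3-O1 bond order of 0.22. The bonds that break show an N5-H5 bond order of 0.35 and an N3-H3 bond order of 0.66. The pyridone ring has an O1-C8 bond order of 1.37.

B: What about the distances in the bonds that break?

A: The pyridone nitrogen carries H5 with N5-H5 measuring 1.05 Å at the reactant end and an N5-H5 distance of 1.36 Å in the transition state. The guess of 1.30 Å for N5-H5 lay 0.06 Å too short.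

B: And on the other partner?

A: The nitrogen N3 carries H3 with N3-H3 at 1.05 Å at the reactant end and an N3-H3 distance of 1.12 Å at the saddle point. The guess of 1.15 Å for N3-H3 proved 0.03 Å too long. The potential approximates ωB97M-V in def2-TZVPD. To agree with DFT on steps of this kind, the energy of the saddle point was lowered by three tenths of a kcal/mol.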